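The reaction as drawn is `C[O:6][C:7]Cl.C[SiH:4](C)C1CC1>>C[O:6][C@H:7](Cl)[Si:4](C)(C)C1CC1`. In `C[O:6][C:7]Cl` the carbon C7 bears two groups, a methoxy group through O6 and a chlorine atom, and it has no hydrogen. In `C[SiH:4](C)C1CC1` the silicon Si4 bears two methyl groups, a cyclopropyl group and the hydrogen H4.

Which bonds have to change? In `C[O:6][C@H:7](Cl)[Si:4](C)(C)C1CC1` C7 has four neighbours, O6, the chlorine, Si4 and the former H4, and Si4 keeps its methyl groups and its cyclopropyl group. So C7-Si4 forms, C7-H4 forms and Si4-H4 breaks. The step drawn here, read from left to right, is an insertion of a singlet carbene into the Si-H bond of a hydrosilane.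

The saddle point of this step and the minima on both sides were optimised at B3LYP-D3(BJ)/def2-SVP, and every other level named below is a single point on those geometries. How high is the barrier at each level, and what reaction energy belongs to each? The level is B3LYP-D3(BJ)/def2-SVP in the gas phase, the energies are given in electronic energy and a barrier is counted from the separated molecules, unless something else is named. For the saddle point so found, the calculation arrives at a 5.5 kcal/mol barrier above the separated molecules, in electronic energy at B3LYP-D3(BJ)/def2-SVP in the gas phase.

What do the single points give for the same saddle point? The first of them brings a 13.8 kcal/mol barrier above the separated molecules, in electronic energy at B3LYP/6-31G(d)//B3LYP-D3(BJ)/def2-SVP in the gas phase. Next in line stands a 2.2 kcal/mol barrier above the separated molecules, in electronic energy at PBE0-D3(BJ)/def2-SVP//B3LYP-D3(BJ)/def2-SVP in the gas phase. The same functional on the other basis set gives a 3.8 kcal/mol barrier above the separated molecules, in electronic energy at PBE0-D3(BJ)/def2-TZVP//B3LYP-D3(BJ)/def2-SVP in the gas phase. The last single point comes to a 7.5 kcal/mol barrier above the separated molecules, in electronic energy at ωB97X-D/def2-SVP//B3LYP-D3(BJ)/def2-SVP in the gas phase.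

And the two ends of the step, the carbene and the silane on one side, the silylated carbon compound on the other? Between them lies a -66.3 kcal/mol reaction energy between the separate, relaxed molecules of the two sides, in electronic energy at B3LYP-D3(BJ)/def2-SVP in the gas phase. In the same order as before, the first single point has a -58.0 kcal/mol reaction energy between the separate, relaxed molecules of the two sides, in electronic energy at B3LYP/6-31G(d)//B3LYP-D3(BJ)/def2-SVP in the gas phase. The next one gives a -70.9 kcal/mol reaction energy between the separate, relaxed molecules of the two sides, in electronic energy at PBE0-D3(BJ)/def2-SVP//B3LYP-D3(BJ)/def2-SVP in the gas phase. Its partner on the other basis set has a -66.7 kcal/mol reaction energy between the separate, relaxed molecules of the two sides, in electronic energy at PBE0-D3(BJ)/def2-TZVP//B3LYP-D3(BJ)/def2-SVP in the gas phase. The last entry is a -67.9 kcal/mol reaction energy between the separate, relaxed molecules of the two sides, in electronic energy at ωB97X-D/def2-SVP//B3LYP-D3(BJ)/def2-SVP in the gas phase.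

How far, then, does each barrier lie from the one at the geometry's own level? Taking the first single point, set against B3LYP-D3(BJ)/def2-SVP, B3LYP/6-31G(d)//B3LYP-D3(BJ)/def2-SVP raises the barrier, counted from the separated molecules, by 8.3 kcal/mol; both barriers are in electronic energy in the gas phase. For the next one, set against B3LYP-D3(BJ)/def2-SVP, PBE0-D3(BJ)/def2-SVP//B3LYP-D3(BJ)/def2-SVP lowers the barrier, counted from the separated molecules, by 3.3 kcal/mol; both barriers are in electronic energy in the gas phase. On the other basis set, set against B3LYP-D3(BJ)/def2-SVP, PBE0-D3(BJ)/def2-TZVP//B3LYP-D3(BJ)/def2-SVP lowers the barrier, counted from the separated molecules, by 1.7 kcal/mol; both barriers are in electronic energy in the gas phase. For the last one, set against B3LYP-D3(BJ)/def2-SVP, ωB97X-D/def2-SVP//B3LYP-D3(BJ)/def2-SVP raises the barrier, counted from the separated molecules, by 2.0 kcal/mol; both barriers are in electronic energy in the gas phase.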